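The forecaster could see the drawing and the list of bonds that change, and it could see no number at all: no energy, no distance, no bond order. Any synthetic chemist starts from the same place. The drawing is this: `[CH2:9]=[S+:8][O-:2].C/[CH:6]=[CH:4]\c1ccncc1>>C[C@@H:6]1[O:2][S:8][CH2:9][C@@H:4]1c1ccncc1`. As drawn, from left to right, this step is a 1,3-dipolar cycloaddition of a sulfine (a thiocarbonyl oxide) to an alkene. Partner A is `[CH2:9]=[S+:8][O-:2]`, which bears O2, S8 and C9, and partner B is `C/[CH:6]=[CH:4]\c1ccncc1`, which bears C4 and C6.

Reading it as one reads any scheme, C9 is the methylene carbon at one end of the sulfine, S8 is its middle atom and O2 is the oxygen at the other end. C4 carries the pyridine ring and C6 carries the methyl group, and the two share a cis double bond. In the product C9 is bonded to C4 and O2 to C6, so a five-membered ring closes through O2, S8, C9, C4 and C6. Two new bonds form, C9-C4 and O2-C6. C9-S8 drops to a single bond, and so does C4-C6.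

The forecaster reasoned that the pyridine ring would pull electron density away and, mistakenly, that this would make C4 the more electrophilic end of the alkene; that end is in fact the far carbon, C6. The forecaster expected C9 to be the softer end of the dipole. On the forecaster's premises, C9-C4 should therefore be the more developed bond at the transition state. O2-C6 should stay the longer of the two, since the oxygen end would be harder and the methyl group on C6 would hinder approach. The forecaster judged the sulfine a weak dipole. The forecaster reasoned that the barrier would have to pay for organising the two fragments, for distorting the cis alkene and for losing the conjugation of the alkene with the ring. The forecaster reasoned that both forming bonds would still be long and that the ring would still be open at the saddle point. The forecaster concluded that the transition state would sit at a central position on the path.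

Now the calculation. On the carbon-carbon bond, the optimised saddle point has C9-C4 measuring 2.23 Å at the transition state, and the forecast of 2.20 Å for C9-C4 was 0.03 Å too short, which counts as a hit. At the oxygen end the same structure has O2-C6 measuring 2.19 Å. The forecast of 2.45 Å for O2-C6 was 0.26 Å too long. The finished ring has C9-C4 measuring 1.55 Å at the product end of the path and O2-C6 measuring 1.43 Å.

By bond order is meant the Wiberg bond order in the IAO basis, by charge the IAO charge, at B3LYP-D3(BJ)/def2-SVP. At the carbon end of the dipole, C9 carries a charge of -0.55 e on C9 at the reactant end of the path and then a charge of -0.43 e on C9 at the transition state. At the oxygen end, O2 carries a charge of -0.78 e on O2 at the reactant end of the path and then a charge of -0.71 e on O2 at the transition state. The new bonds show a bond order of 0.37 for C9-C4 and a bond order of 0.31 for O2-C6. The bonds of the two partners stand at a bond order of 1.37 for C9-S8, a bond order of 1.45 for C4-C6 and a bond order of 1.14 for S8-O2. C9-C4 has made 37% of its change in bond order, and O2-C6 has made 33% of its change in bond order. C9-C4 and O2-C6 are about equally far along at the transition state. On average the two forming bonds stand at 35% of their change in bond order at the transition state, and the blind forecast that the transition state would be central does not hold: the transition state is early. The path has a single stage.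

What remains is the energy. Energies are given in free energy (low modes after Grimme, 1 atm) at ωB97M-V/def2-TZVP//B3LYP-D3(BJ)/def2-SVP in the gas phase, unless something else is named, and a barrier is counted from the complex of the two partners. The sulfine has the HOMO of partner A at -7.3 eV at B3LYP-D3(BJ)/def2-SVP and the LUMO of partner A at -2.3 eV at B3LYP-D3(BJ)/def2-SVP. The alkene has the HOMO of partner B at -6.7 eV at B3LYP-D3(BJ)/def2-SVP and the LUMO of partner B at -1.4 eV at B3LYP-D3(BJ)/def2-SVP. The gap from the HOMO of partner A to the LUMO of partner B at B3LYP-D3(BJ)/def2-SVP, 5.9 eV, is larger than the gap from the HOMO of partner B to the LUMO of partner A at B3LYP-D3(BJ)/def2-SVP, 4.4 eV. The ring closure comes with a reaction energy of -23.0 kcal/mol in free energy (low modes after Grimme, 1 atm) between the minima at the two ends of the path at ωB97M-V/def2-TZVP//B3LYP-D3(BJ)/def2-SVP in the gas phase. Keeping the structures of the saddle point and of the minima on both sides as B3LYP-D3(BJ)/def2-SVP gave them, the barrier in free energy (low modes after Grimme, 1 atm) above the complex of the two partners in the gas phase is 20.0 kcal/mol at B3LYP-D3(BJ)/def2-SVP, 21.1 kcal/mol at B3LYP/6-31G(d), 19.7 kcal/mol at B3LYP-D3(BJ)/6-31G(d), 24.6 kcal/mol at ωB97X-D/6-311+G(d,p) and 27.2 kcal/mol at ωB97M-V/def2-TZVP. The blind forecast of 23.0 kcal/mol for the barrier in free energy (low modes after Grimme, 1 atm) above the complex of the two partners at ωB97M-V/def2-TZVP//B3LYP-D3(BJ)/def2-SVP in the gas phase was 4.2 kcal/mol too low.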